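`O=c1o[cH:1][cH:6][cH:9][cH:4]1.C/[CH:7]=[CH:8]\CO>>C[C@@H:7]1[C@H:1]2OC(=O)[C@H:4]([CH:9]=[CH:6]2)[C@@H:8]1CO`

`O=c1o[cH:1][cH:6][cH:9][cH:4]1.CC/[CH:8]=[CH:7]\C>>CC[C@@H:8]1[C@H:4]2C(=O)O[C@H:1]([CH:6]=[CH:9]2)[C@@H:7]1C`

As drawn, from left to right, either reaction is a Diels-Alder reaction of a 2-pyrone with an alkene.

Single change between the two: the group on C8 is hydroxymethyl in the hydroxymethyl member and ethyl in the ethyl member; everything else in the two drawings is the same, except that the product skeletons are drawn as mirror images, an arbitrary choice, since each reaction gives both enantiomers. The diene partner in both is the pyrone, a six-membered ring made of the ring oxygen, the carbonyl carbon and C1, C6, C9 and C4, with C1 bonded to the ring oxygen and C4 bonded to the carbonyl carbon. The other partner is a cis alkene with C7 and C8 as its two carbons and a methyl group on C7. Two bonds form, C4-C8 and C1-C7, and no bond breaks as drawn. In the pyrone ring, C4-C9 and C6-C1 each drop to a single bond and C9-C6 rises to a double bond; in the alkene, C8-C7 drops to a single bond. The varied group sits directly on a reacting atom: C8, one end of the new bond C4-C8. In each product C1 and C4 are bridgeheads linked by three two-atom bridges: the ester group, the C9-C6 double bond, and C7-C8, which carries the methyl group and the varied group.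

The barriers are given in electronic energy, all of them at B3LYP-D3(BJ)/def2-SVP; at 1.0 kcal/mol or less a gap counts as too close to call; the geometries come from the gas phase for both media; the two barriers have the same kind of zero: the separated molecules.

The barriers in the gas phase are 15.0 kcal/mol for the hydroxymethyl member and 16.3 kcal/mol for the ethyl member; the gap is 1.3 kcal/mol, and the lower barrier is the hydroxymethyl member's.

The hydroxymethyl member's barrier stands at 14.8 kcal/mol and the ethyl member's at 16.2 kcal/mol in a conductor-like polarizable continuum model of toluene; between the two lies a gap of 1.4 kcal/mol, the hydroxymethyl member being the lower.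

Set against the gas phase, the conductor-like model of toluene moves the hydroxymethyl member's barrier by -0.2 kcal/mol and the ethyl member's by -0.1 kcal/mol; the gap between the two, counted as the ethyl member's barrier less the hydroxymethyl member's, changes from +1.3 kcal/mol to +1.4 kcal/mol, by 0.1 kcal/mol.

Over 183 counted pairs, made of 132 reactions of this class, the sizes of the moves have these medians: 0.3 kcal/mol for a barrier, 0.3 kcal/mol for a gap; for eight of ten gaps the move is 0.6 kcal/mol or less; among the 132 pairs with a called gap in the gas phase the order is the same in the conductor-like model of toluene for 124, the other way round for none and too close to call for 8; this pair is one of those counted.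

Turning to a further pair of the class, the gap in the gas phase stands for the gap in the conductor-like model of toluene, give or take 0.6 kcal/mol in eight cases of ten; a single barrier moves no further here than a gap: 0.3 kcal/mol in the median against 0.3 kcal/mol; none of these numbers says how accurate the continuum model is.

With 0.1 kcal/mol, the move of this pair's gap lies within the allowance of 0.6 kcal/mol; and the order stands: the lower barrier is the hydroxymethyl member's in the gas phase and in the conductor-like model of toluene.

How often such an estimate holds was counted on some computed cases of the class; for further cases it may hold less often.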